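Trifluoromethyl groups sit on both ends of the chain in `FC(F)(F)/[CH:8]=[CH:7]/[CH+]/[CH:6]=[CH:3]/C(F)(F)F>>FC(F)(F)[C@@H:8]1[CH+:7]C=[CH:6][C@H:3]1C(F)(F)F`, one on C8 and one on C3. As drawn, from left to right, this step is a 4 pi electrocyclic ring closure of a pentadienyl cation.

What is the reactant? It is an open chain of five carbons with a trifluoromethyl group at each end. The chain runs C8, C7, an unlabelled central carbon, C6, C3. The central carbon carries one hydrogen and the positive formal charge. C7 and C6 stand on either side of it, and each is joined by a double bond to an end carbon: C7 to C8, C6 to C3. Both double bonds are drawn trans, and the two halves of the chain, read from the centre outward, are drawn alike.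

What sits at the atoms that react? C8 and C3 each bear one hydrogen and one trifluoromethyl group, and these are the two atoms that become joined. C7 and C6 bear one hydrogen each, with no other substituent.

Which bonds change? One bond forms, C8-C3, and it joins the two ends of the chain, so a ring closes. C8-C7 drops to a single bond, and C6-C3 drops to a single bond. No bond breaks.

What is new in the product? It holds a ring of five carbons, in which C8 and C3 are now neighbours, each a stereocentre bearing its hydrogen and its trifluoromethyl group. In the labelled drawing, the positive formal charge stands on C7, and C6 is joined by a double bond to the central carbon.

Both barriers are electronic energies in the gas phase, counted from the reactant at its lowest located minimum, on geometries from B3LYP-D3(BJ)/def2-SVP. 12.2 kcal/mol at B3LYP-D3(BJ)/def2-SVP, 13.9 kcal/mol at B3LYP-D3(BJ)/def2-TZVP: this step's barrier moves by +1.7 kcal/mol between the two. Among the 87 steps of its class computed alike the median move is +0.1 kcal/mol; between -0.8 kcal/mol and +0.4 kcal/mol lie eight of ten: this step lies over the upper end of that span. The class's median move, +0.1 kcal/mol, is small: what counts on a next step of this class computed alike is the allowance: the barrier at B3LYP-D3(BJ)/def2-SVP with the median added came within 0.9 kcal/mol of the barrier at B3LYP-D3(BJ)/def2-TZVP in eight of ten or more of these steps. For this step the sum did not come within the allowance: 12.3 kcal/mol, 1.6 kcal/mol from its barrier at B3LYP-D3(BJ)/def2-TZVP; without the median added the miss is 1.7 kcal/mol; this step is itself among the 87 steps counted.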